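A piperazine ring stands at the centre and carries a methyl group on each of the two carbons flanking one of its nitrogens. That nitrogen bonds directly to the pyrimidine ring of a fused pyrazole and pyrimidine pair. The pyrazole ring bonds through carbon to a benzene ring, which bears a fluorine atom and, next to it, a second piperazine ring capped by a methyl group.

`C1N(CCN(C1)c1c(F)cc(cc1)-c1n[nH]c2c1nc(nc2)N1[C@H]([CH2:1][N:5]([CH2:7][C@H]1C)[C:2](=[O:4])[O:6][CH3:3])C)C`

The moving part is the bond C2-N5. N5 is the other nitrogen of the central ring, flanked by the methylene carbons C1 and C7, and C2 carries the carbonyl oxygen O4 and the methoxy oxygen O6, with the methyl carbon C3 on O6. The step is a turn about the carbon-nitrogen bond of a carbamate. A blind forecast from the drawing comes first, and the calculation follows it. The source of both energies and geometries is a neural network potential named OrbMol v2.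

The forecaster, seeing only the drawing and the motion, began from the partial double bond between C2 and N5, with the nitrogen lone pair donating into the carbonyl and holding N5 almost flat at the start. It reasoned that a half turn merely exchanged the two ring methylene carbons, with the methyl-bearing carbons a position further off, and it took start and end to be almost equal in energy. At the saddle it pictured the carbamate plane standing roughly perpendicular to the ring's local plane, the lone pair out of overlap, N5 pyramidalized and the axis stretched toward a single bond, though still short for one. It judged the barrier to lie below that of an amide, because the methoxy oxygen O6 also donated into the carbonyl and less resonance was lost on turning. With no substituent directly beside N5 it saw little crowding to relieve, and it placed the heteroaromatic group and the methyl groups too far off to matter. The gas phase, lacking any stabilisation of the polar starting form, nudged its figure slightly down.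

Barriers count from the starting form, as gas-phase electronic energy. The computation returns a saddle point 13.9 kcal/mol above the start. The path was traced from a single initial conformer. For the barrier the guess stood at 15.2 kcal/mol, 1.3 kcal/mol too high. The end minus the start is 0.0 kcal/mol, too little to call one the lower. The side of O4 is held by C1 at the outset and by C7 at the finish. The dihedral angle O4-C2-N5-C7 reads 60° at the top, against about -175° at the outset and about 5° at the finish. At the top the dihedral angle O4-C2-N5-C1 comes to -60°; it is about -5° at the outset and about 175° at the finish. At the top both groups on N5 lean toward O4, one on each face of the carbonyl plane. Just one of the two ways over the top was followed. At the top C2-N5 measures 1.42 Å; it is 1.36 Å at the outset and 1.36 Å at the finish. On the axis at the transition state the forecaster offered 1.45 Å, which is 0.03 Å too long. At the outset the total of the bond angles around N5 is 359°, at the top about 330°, at the finish 359°. At the outset C2-O6 is 1.35 Å, at the top 1.33 Å, at the finish 1.35 Å. The tilt about O6-C2, counted from flat, is about 0° at all three points. The potential aims to copy ωB97M-V in def2-TZVPD.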